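On seeing the two structures, the forecaster thought of a diazo compound adding across the double bond of a three-membered ring. The drawn structures allow that much to be read directly. Partner A is `[N-:6]=[N+:1]=[CH:4]c1ccc(Cl)cc1`, which bears N1, C4 and N6, and partner B is `C[C:2]1=[CH:5]C1`, which bears C2 and C5. In the product, `C[C@:2]12C[C@H:5]1[C@@H:4](c1ccc(Cl)cc1)[N:1]=[N:6]2`, C4 is joined to C5 and N6 is joined to C2, so a five-membered ring now shares the C5-C2 edge with the three-membered one. C2 carries the methyl group, C5 carries a hydrogen, and C4 carries the chlorophenyl ring.

The forecaster reasoned that the carbon end of the diazo unit would be its nucleophilic end. It reasoned that the methyl group would resist the approach of the nitrogen end, so that the nitrogen contact should stay long at the top of the climb. The carbon-carbon contact was expected to be the tighter of the two. The forecaster argued that the small ring would be a very willing partner and that the ring closure should release energy. It therefore expected a transition state close to the starting materials. The forecaster concluded that the climb from the complex should be small, and it thought that the aryl group would add a bit to it by steadying the starting diazo compound.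

Now to the optimised saddle point, where the reacting atoms form a ring of five. The carbon-carbon contact comes with C4-C5 measuring 2.33 Å at the transition state. For this distance, the forecast of 2.25 Å for C4-C5 came out 0.08 Å too short, which counts as a hit. The bond ends as C4-C5 measuring 1.52 Å at the product end of the path. On the nitrogen side the same structure has N6-C2 measuring 2.34 Å at the transition state. The forecast of 2.70 Å for N6-C2 came out 0.36 Å too long. That bond finishes with N6-C2 measuring 1.47 Å at the product end of the path.

Distances are one way of asking how much bonding is there; bond orders are another. A word on definitions: the charges are IAO charges and the bond orders are of Wiberg's kind, in the IAO basis, at B3LYP-D3(BJ)/def2-SVP. By that count, the bond order of C4-C5 at the transition state, 0.26, and that of N6-C2, 0.23, are about the same. The old double bond of partner B still shows a C5-C2 bond order of 1.60 at the transition state, and the diazo unit keeps a C4-N1 bond order of 1.28 and an N6-N1 bond order of 2.28. Going by progress, on average the two forming bonds stand at 25% of their change in bond order. As to where the saddle point sits on the path, the blind forecast that the transition state would be early holds: the transition state is early. The calculation also reports a synchronicity of 0.93 at the transition state, and the path runs in one stage.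

What does it cost to get there? Before any energy, the convention: energies are given in electronic energy at ωB97M-V/def2-TZVP//B3LYP-D3(BJ)/def2-SVP in the gas phase, unless something else is named, and a barrier is counted from the complex of the two partners. Splitting the climb into what each partner pays to bend and what the pair gets back, the 14.4 kcal/mol of electronic energy to distort partner A, the 6.5 kcal/mol of electronic energy to distort partner B and the electronic interaction energy of -13.1 kcal/mol between them add up to the barrier of 7.8 kcal/mol in electronic energy above the separated molecules at B3LYP-D3(BJ)/def2-SVP in the gas phase. Between the two bills, the electronic distortion energy of partner B at B3LYP-D3(BJ)/def2-SVP in the gas phase, 6.5 kcal/mol, is smaller than that of partner A, 14.4 kcal/mol. Electron flow between the partners is small change: partner A has given up 0.06 e of charge at the transition state. Across the whole step the computed path has a -56.3 kcal/mol reaction energy in electronic energy between the minima at the two ends of the path at ωB97M-V/def2-TZVP//B3LYP-D3(BJ)/def2-SVP in the gas phase. Counted from the complex, the saddle point stands as a 15.4 kcal/mol barrier in electronic energy above the complex of the two partners at ωB97M-V/def2-TZVP//B3LYP-D3(BJ)/def2-SVP in the gas phase. On the height of that climb, the blind forecast of 7.5 kcal/mol for the barrier in electronic energy above the complex of the two partners at ωB97M-V/def2-TZVP//B3LYP-D3(BJ)/def2-SVP in the gas phase came out 7.9 kcal/mol too low.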